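Look at the groups you find at the reacting atoms in `CC/[N:2]=[CH:4]/[O:5][C:6](C)=O>>CC[N:2]([CH:4]=[O:5])[C:6](C)=O`: N2 carries an ethyl group, C4 carries one hydrogen, and C6 is the carbonyl carbon of an acetyl group, bound to O5. As drawn, from left to right, this step is a Mumm rearrangement. What is the reactant? It is an open chain in which N2 is double-bonded to C4, and C4 is single-bonded to O5. What do you find in the product? It is an imide: N2 carries the ethyl group, a formyl group made up of C4 and O5, and the acetyl group. Which bonds change? N2-C6 forms and O5-C6 breaks: C6 passes from O5 to N2. C4-O5 rises to a double bond, and C4-N2 drops to a single bond. One level serves throughout, B3LYP-D3(BJ)/def2-SVP, and the energies are electronic; a solvent model enters by single points alone, on the geometries optimised in the gas phase; the zero of every barrier is the reactant at its lowest located minimum. This step has a barrier of 22.7 kcal/mol in a conductor-like polarizable continuum model of acetonitrile and one of 22.2 kcal/mol in the SMD (solvation model based on density) continuum model of acetonitrile: the change of model shifts the barrier by -0.5 kcal/mol. Taking the 155 counted steps of the class together, the median shift of the barrier is -0.5 kcal/mol; eight of ten lie between -0.8 kcal/mol and -0.3 kcal/mol; this step is one of the counted; it lies within that span. If a further step of this class is in question, the estimate of the barrier in the SMD model of acetonitrile is the value in the conductor-like model of acetonitrile less 0.5 kcal/mol, the margin being 0.3 kcal/mol, the span's greatest distance from the median; such a margin leaves each model's own error aside; at 0.3 kcal/mol the margin is over half of the median's 0.5 kcal/mol: the rule says which way the barrier shifts rather than how far. For the step at hand, 22.7 kcal/mol less 0.5 kcal/mol gives 22.2 kcal/mol, the very value computed in the SMD model of acetonitrile, to the tenth; without the 0.5 kcal/mol of the rule the gap is 0.5 kcal/mol.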